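`CS/[CH:2]=[CH:8]/[CH:4]=[CH2:7].FC(F)[CH:3]=[O:6]`

Two bonds have to be made, C2-C3 and C7-O6, and the drawing is `CS/[CH:2]=[CH:8]/[CH:4]=[CH2:7].FC(F)[CH:3]=[O:6]>>CS[C@H:2]1[CH:8]=[CH:4][CH2:7][O:6][C@@H:3]1C(F)F`. C3-O6 drops to a single bond. C2-C8 and C4-C7 drop to single bonds, and C8-C4 rises to a double bond. The methylthio group stays on C2 and the difluoromethyl group stays on C3. I count round the new ring: C2, C8, C4, C7, O6, C3, so six atoms.

As drawn, from left to right, this step is a hetero-Diels-Alder reaction of a diene with a heterodienophile.

The transition state is exo, and its reacting atoms form a ring of six atoms. Now my questions. How high is this saddle point? Which number do I call the barrier? What becomes of that number when I change the kind of energy, and then the level?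

I need a convention before I quote anything: unless something else is named, an energy here is an electronic energy at ωB97M-V/def2-TZVP on geometries from B3LYP-D3(BJ)/def2-SVP in the gas phase and a barrier is counted from the separated molecules. I start from there, and the calculation finds a barrier that comes to 22.9 kcal/mol above the separated molecules, in electronic energy at ωB97M-V/def2-TZVP//B3LYP-D3(BJ)/def2-SVP in the gas phase.

I move one kind of energy at a time. The next rung is a barrier that comes to 25.3 kcal/mol above the separated molecules, in electronic energy with zero-point energy at ωB97M-V/def2-TZVP//B3LYP-D3(BJ)/def2-SVP in the gas phase. Then I reach a barrier that comes to 24.0 kcal/mol above the separated molecules, in enthalpy at ωB97M-V/def2-TZVP//B3LYP-D3(BJ)/def2-SVP in the gas phase. The next rung brings a barrier that comes to 40.2 kcal/mol above the separated molecules, in free energy (harmonic, 1 atm) at ωB97M-V/def2-TZVP//B3LYP-D3(BJ)/def2-SVP in the gas phase.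

In the treatment after Grimme, each vibration gets an entropy between that of a harmonic oscillator and that of a free rotor, nearer the rotor the softer the vibration, while zero-point energy and enthalpy stay harmonic. With that treatment I have a barrier that comes to 40.0 kcal/mol above the separated molecules, in free energy (low modes after Grimme, 1 atm) at ωB97M-V/def2-TZVP//B3LYP-D3(BJ)/def2-SVP in the gas phase.

The standard state is next. With harmonic modes I get a barrier that comes to 38.3 kcal/mol above the separated molecules, in free energy (harmonic, 1 M) at ωB97M-V/def2-TZVP//B3LYP-D3(BJ)/def2-SVP in the gas phase. With the low modes after Grimme I get a barrier that comes to 38.1 kcal/mol above the separated molecules, in free energy (low modes after Grimme, 1 M) at ωB97M-V/def2-TZVP//B3LYP-D3(BJ)/def2-SVP in the gas phase.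

I walk the same rungs once more on the level that made the geometries. At B3LYP-D3(BJ)/def2-SVP in the gas phase, electronic energy with zero-point energy in place of electronic energy raises the barrier, counted from the separated molecules, by 2.4 kcal/mol. At B3LYP-D3(BJ)/def2-SVP in the gas phase, enthalpy in place of electronic energy raises the barrier, counted from the separated molecules, by 1.1 kcal/mol. At B3LYP-D3(BJ)/def2-SVP in the gas phase, free energy (harmonic, 1 atm) in place of electronic energy raises the barrier, counted from the separated molecules, by 17.3 kcal/mol. At B3LYP-D3(BJ)/def2-SVP in the gas phase, free energy (low modes after Grimme, 1 atm) in place of electronic energy raises the barrier, counted from the separated molecules, by 17.1 kcal/mol. At B3LYP-D3(BJ)/def2-SVP in the gas phase, free energy (harmonic, 1 M) in place of electronic energy raises the barrier, counted from the separated molecules, by 15.4 kcal/mol. At B3LYP-D3(BJ)/def2-SVP in the gas phase, free energy (low modes after Grimme, 1 M) in place of electronic energy raises the barrier, counted from the separated molecules, by 15.2 kcal/mol.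

Now I keep the structures and swap the level. On the geometries optimised at B3LYP-D3(BJ)/def2-SVP, the saddle point's and those of the minima on both sides, the barrier in electronic energy above the separated molecules in the gas phase comes to 14.7 kcal/mol at B3LYP-D3(BJ)/def2-SVP, 13.4 kcal/mol at PBE0-D3(BJ)/def2-SVP, 23.1 kcal/mol at ωB97X-D/6-311+G(d,p) and 22.9 kcal/mol at ωB97M-V/def2-TZVP. I take the shifts one at a time. Going from B3LYP-D3(BJ)/def2-SVP to PBE0-D3(BJ)/def2-SVP//B3LYP-D3(BJ)/def2-SVP, in electronic energy in the gas phase, lowers the barrier, counted from the separated molecules, by 1.3 kcal/mol. Going from B3LYP-D3(BJ)/def2-SVP to ωB97X-D/6-311+G(d,p)//B3LYP-D3(BJ)/def2-SVP, in electronic energy in the gas phase, raises the barrier, counted from the separated molecules, by 8.4 kcal/mol.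

Where does the step lead? The path shows a reaction energy that comes to -24.7 kcal/mol between the minima at the two ends of the path, in electronic energy at B3LYP-D3(BJ)/def2-SVP in the gas phase. It also shows a reaction energy that comes to -28.3 kcal/mol between the minima at the two ends of the path, in electronic energy at ωB97M-V/def2-TZVP//B3LYP-D3(BJ)/def2-SVP in the gas phase.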